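Let us begin with what the forecaster had in front of it and what it lacked. It had the two drawn molecules, the product, the list of bonds that change, the method and the medium. It had no energy, no distance and no bond order from the calculation. You are in the same position for a moment, so look at the drawing with me: `[CH:7]#[N+:3][NH-:5].FC(F)(F)c1ccc([C:9]#[CH:2])cc1>>FC(F)(F)c1ccc(-[c:9]2[cH:7][n:3][nH:5][cH:2]2)cc1`.

Who is who? Partner A is `[CH:7]#[N+:3][NH-:5]`, which bears N3, N5 and C7, and partner B is `[CH:2]#[C:9]c1ccc(C(F)(F)F)cc1`, which bears C2 and C9. In partner A the three labelled atoms stand in a row, with N3 in the middle carrying the formal positive charge and N5 at one end carrying the formal negative one. In partner B the triple bond joins C9, which bears the ring with the trifluoromethyl group, to C2, which bears only a hydrogen. What has to happen? C7-C9 forms and N5-C2 forms, and the product `FC(F)(F)c1ccc(-[c:9]2[cH:7][n:3][nH:5][cH:2]2)cc1` holds a new ring of five atoms with the aryl group on C9.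

Now the reasoning from the drawing alone. The forecaster reasoned that both new bonds would close in a single event. It thought of partner A as a very reactive species whose own electronic barrier should be small. The forecaster argued that the free-energy barrier should come chiefly from the entropic cost of bringing two molecules together. It also judged that joining C7 to the substituted C9 would be the less natural orientation, and that this should add something to the barrier. On the geometry, the forecaster expected the carbon-carbon bond to be a little longer than the nitrogen-carbon bond at the saddle point, with both distances in the usual range for additions of this kind. Finally, the forecaster reasoned that the reaction should release a great deal of free energy, and that the transition state should therefore come early, with long forming bonds.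

That is all one can do without a computer. What does the optimised saddle point look like? The reacting atoms form a ring of five atoms there, and the structure has a single imaginary frequency of 404i cm-1. Take the carbon-carbon contact to begin with: the calculation places C7-C9 at 2.36 Å at the transition state. On that distance, the forecast of 2.30 Å for C7-C9 came out 0.06 Å too short, which counts as a hit. And the other contact? The same structure shows N5-C2 at 2.34 Å. The forecast of 2.25 Å for N5-C2 came out 0.09 Å too short, which counts as a hit.

Distances tell you where the atoms are; how much bonding is there already? A word on terms is needed here: by bond order is meant the Wiberg bond order in the IAO basis, by charge the IAO charge, at B3LYP-D3(BJ)/def2-SVP. With that settled, the bond order of C7-C9 at the transition state, 0.22, and that of N5-C2, 0.23, are about the same. Measured against the finished product, on average the two forming bonds stand at 17% of their change in bond order at the transition state. As for the place of the saddle point on the path, the blind forecast that the transition state would be early holds: this is an early transition state.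

Does charge move between the two molecules on the way? In the computed structure partner A has given up 0.07 e of charge at the transition state. The frontier orbitals of the separate molecules can be set beside this: the gap from the HOMO of partner B to the LUMO of partner A at B3LYP-D3(BJ)/def2-SVP, 6.3 eV, is larger than the gap from the HOMO of partner A to the LUMO of partner B at B3LYP-D3(BJ)/def2-SVP, 4.8 eV.

Now you may ask how high the saddle point lies, and for that you need the convention: barriers are counted from the separated molecules; unless something else is named they are given in free energy (harmonic, 1 M), in the gas phase, at ωB97M-V/def2-TZVP//B3LYP-D3(BJ)/def2-SVP. Start with the far end of the path, where the computation yields a reaction energy of -93.6 kcal/mol in free energy (harmonic, 1 M) between the separate, relaxed molecules of the two sides at ωB97M-V/def2-TZVP//B3LYP-D3(BJ)/def2-SVP in the gas phase. How does the height depend on the functional chosen? You can see the spread for yourself: keeping the structures of the saddle point and of the minima on both sides as B3LYP-D3(BJ)/def2-SVP gave them, the barrier in free energy (harmonic, 1 M) above the separated molecules in the gas phase is 16.6 kcal/mol at B3LYP-D3(BJ)/def2-SVP, 17.7 kcal/mol at M06-2X/6-31G(d), 15.7 kcal/mol at PBE0-D3(BJ)/def2-SVP, 17.4 kcal/mol at PBE0-D3(BJ)/def2-TZVP and 19.2 kcal/mol at ωB97M-V/def2-TZVP. Concerning the height of the climb, the blind forecast of 22.0 kcal/mol for the barrier in free energy (harmonic, 1 M) above the separated molecules at ωB97M-V/def2-TZVP//B3LYP-D3(BJ)/def2-SVP in the gas phase came out 2.8 kcal/mol too high.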